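`CC(C)[C@@H:3]1[C:2](=O)[CH:6]=[C:5]1C(F)(F)F`

What does the group on C3 do to the barrier when this ring opens? Let us put both molecules on the board. The isopropyl member is `CC(C)[C@@H:3]1[C:2](=O)[CH:6]=[C:5]1C(F)(F)F` and the difluoromethyl member is `O=[C:2]1[CH:6]=[C:5](C(F)(F)F)[C@@H:3]1C(F)F`. Each is a four-membered ring carrying a ketone and a trifluoromethyl group. The ring atoms run C2, C6, C5, C3 and back to C2, with the carbonyl carbon at C2, the trifluoromethyl group on C5 and the varied group on C3. We write the isopropyl case out in full: `CC(C)[C@@H:3]1[C:2](=O)[CH:6]=[C:5]1C(F)(F)F>>CC(C)/[CH:3]=[C:5](/C(F)(F)F)[CH:6]=[C:2]=O`. The difluoromethyl member opens along the same labels: `O=[C:2]1[CH:6]=[C:5](C(F)(F)F)[C@@H:3]1C(F)F>>O=[C:2]=[CH:6]/[C:5](C(F)(F)F)=[CH:3]\C(F)F`. C2-C3 breaks. C5-C3 rises to a double bond, C6-C5 drops to a single bond and C2-C6 rises to a double bond, and we are left with a ketene at one end of an open chain. The changed group sits directly on C3, an atom that loses its bond to C2 and takes on a double bond to C5. Does the barrier respond to that swap? What happens at C2-C3 at the transition state? And where does each step end?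

Energies come next. What follows is electronic energy at ωB97M-V/def2-TZVP on geometries from B3LYP-D3(BJ)/def2-SVP in the gas phase wherever nothing else is named, with each barrier counted from the minimum at the reactant end of the path. Across the two openings, from the difluoromethyl member to the isopropyl member the barrier in electronic energy above the minimum at the reactant end of the path at ωB97M-V/def2-TZVP//B3LYP-D3(BJ)/def2-SVP in the gas phase goes up by 2.0 kcal/mol, from 29.4 kcal/mol to 31.4 kcal/mol.

Now the transition states, one member beside the other. The bond to ask about is C2-C3, the one attached to the changed group. In the optimised structures, C2-C3 at the transition state of the isopropyl member, 2.14 Å, is shorter than that bond at the transition state of the difluoromethyl member, 2.18 Å. The bond orders are of Wiberg's kind, in the IAO basis, at B3LYP-D3(BJ)/def2-SVP. How much of its change has C2-C3 made by that point? In the calculation, the share of its change in bond order that C2-C3 has made at the transition state of the difluoromethyl member, 62%, and that at the transition state of the isopropyl member, 58%, are about the same. And where does each saddle point stand along the path as a whole? The transition state of the difluoromethyl member is late, and the transition state of the isopropyl member is central.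

Now the ends of the two paths, ring on one side and open ketene on the other. The reaction energy in electronic energy between the minima at the two ends of the path at ωB97M-V/def2-TZVP//B3LYP-D3(BJ)/def2-SVP in the gas phase for the isopropyl member, -4.3 kcal/mol, is lower than that for the difluoromethyl member, -3.0 kcal/mol.

Another pair of barriers comes from the method that built the geometries, for us to set beside the first pair. The difluoromethyl member has a 26.8 kcal/mol barrier in electronic energy above the minimum at the reactant end of the path at B3LYP-D3(BJ)/def2-SVP in the gas phase for the difluoromethyl member. The isopropyl member has a 28.6 kcal/mol barrier in electronic energy above the minimum at the reactant end of the path at B3LYP-D3(BJ)/def2-SVP in the gas phase for the isopropyl member.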